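`C[Si](C)(C)O[C:6]1=[C:5](C)[CH2:9]S[CH2:3]1>>C[Si](C)(C)O[c:6]1[c:5](C)[cH:9]s[cH:3]1.[H][H]`

`C[C:5]1=[C:6](c2cccc(C#N)c2)[CH2:3]S[CH2:9]1>>C[c:5]1[c:6](-c2cccc(C#N)c2)[cH:3]s[cH:9]1.[H][H]`

Each of the two reactions drawn here, read from left to right, is a loss of dihydrogen from a five-membered ring (a 1,4-elimination across the ring).

Both members share one ring of five atoms: a sulfur, the methylene carbons C3 and C9 on either side of it, and the alkene carbons C5 and C6, joined by a double bond. C5 carries a methyl group in each. Each reaction takes one hydrogen off each methylene carbon: H3-C3 breaks, C9-H9 breaks, and H3-H9 forms, giving a molecule of dihydrogen. Inside the ring, C3-C6 and C5-C9 each rise to a double bond, and C6-C5 drops to a single bond. The one change is the group on C6. In the trimethylsiloxy member, C6 carries an oxygen, and that oxygen carries a silicon with three methyl groups. In the 3-cyanophenyl member, C6 carries a benzene ring directly, with a cyano group at the meta position of that ring. No hydrogen leaves C6 and it keeps its neighbours, yet both of its ring bonds change order, and it stands right next to C3, one of the two carbons that give up a hydrogen. The ring that comes out is a thiophene, with the methyl group on C5 and the group of each member still on C6.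

Electronic energy and the level B3LYP-D3(BJ)/def2-SVP apply to every barrier here; gaps of 1.0 kcal/mol or less are left uncalled; each structure is the one optimised in the gas phase, with the solvent model added by a single-point calculation; the zero of both barriers is the reactant at its lowest located minimum.

In the gas phase one finds a barrier of 61.5 kcal/mol for the trimethylsiloxy member and of 59.3 kcal/mol for the 3-cyanophenyl member; between the two lies a gap of 2.2 kcal/mol, the 3-cyanophenyl member being the lower.

The trimethylsiloxy member comes to a barrier of 61.5 kcal/mol in a conductor-like polarizable continuum model of acetonitrile, the 3-cyanophenyl member to one of 59.8 kcal/mol; the gap is 1.7 kcal/mol, and the lower barrier is the 3-cyanophenyl member's.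

Between the gas phase and the conductor-like model of acetonitrile the two barriers move by 0.0 kcal/mol (the trimethylsiloxy member) and +0.5 kcal/mol (the 3-cyanophenyl member): the gap (the 3-cyanophenyl member's barrier less the trimethylsiloxy member's) goes from -2.2 kcal/mol to -1.7 kcal/mol and so moves by 0.5 kcal/mol.

Across 245 counted pairs of 213 reactions in this class, 0.5 kcal/mol is the median size of a barrier's move and 0.1 kcal/mol that of a gap's; eight of ten gaps move by 0.2 kcal/mol or less; 72 of the pairs have a gap that is called in the gas phase: in the conductor-like model of acetonitrile the order is kept in 64 of these, turned round in none and too close to call in 8; this pair is one of those counted.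

As for a further pair of this class, what the gap is in the gas phase serves as the estimate in the conductor-like model of acetonitrile, and eight of ten stay within 0.2 kcal/mol of that; a barrier by itself moves by 0.5 kcal/mol in the median, at least twice as far as a gap (0.1 kcal/mol); the 0.2 kcal/mol comes from the spread of the gaps' moves and says nothing of the error of the continuum model.

For this pair the gap's move is 0.5 kcal/mol: beyond the 0.2 kcal/mol that covers eight cases of ten; and the order stands: the lower barrier is the 3-cyanophenyl member's in the gas phase and in the conductor-like model of acetonitrile.

How often such an estimate holds was counted on some computed cases of the class; for further cases it may hold less often.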